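`CO[CH:1]=[C:7]=O.CC(C)(C)OC[CH:9]=[O:5]`

Which bonds have to be made and broken between C1, C7, C9 and O5 in `CO[CH:1]=[C:7]=O.CC(C)(C)OC[CH:9]=[O:5]>>CO[C@H:1]1[C:7](=O)[O:5][C@H:9]1COC(C)(C)C`, and what is the barrier of this step?

The step drawn here, read from left to right, is a [2+2] cycloaddition of a ketene with a carbonyl compound to a beta-lactone.

Two bonds form, C1-C9 and C7-O5. C1-C7 drops to a single bond, and C9-O5 drops to a single bond. The step has no bond that breaks outright. One molecule, `CO[CH:1]=[C:7]=O`, is methoxyketene. Its chain of three atoms runs from C1 through C7 to the terminal oxygen, joined by two double bonds. C1 carries one hydrogen and a methoxy group, and C7 carries nothing beyond its two double bonds. The other molecule, `CC(C)(C)OC[CH:9]=[O:5]`, is tert-butoxyacetaldehyde. The aldehyde carbon C9 carries one hydrogen and a methylene group, and that methylene group is joined through an ether oxygen to a tert-butyl group. O5 is the aldehyde oxygen, double-bonded to C9 and carrying no other group. The new bonds pair the two molecules crosswise: C1, the ketene carbon with the methoxy group, bonds to the aldehyde carbon C9, and C7, the middle carbon of the ketene, bonds to the aldehyde oxygen O5. The terminal oxygen of the ketene stays on C7 and takes part in neither new bond. All three species are neutral as drawn, and the step joins two molecules into one.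

The product `CO[C@H:1]1[C:7](=O)[O:5][C@H:9]1COC(C)(C)C` holds a new four-membered lactone ring of C1, C7, O5 and C9. C7 now bears the carbonyl oxygen and the ring oxygen O5, C1 bears its hydrogen and methoxy group, and C9 bears its hydrogen and a tert-butoxymethyl group. C1 and C9 are now stereocentres, each drawn with a defined configuration.

Counted from the separated molecules: electronic energies, gas phase, geometries from B3LYP-D3(BJ)/def2-SVP throughout. The barrier of this step: 13.1 kcal/mol at M06-2X/def2-TZVP; 11.7 kcal/mol at ωB97M-V/def2-TZVP; the move, -1.4 kcal/mol. The class's own record, 357 steps computed alike: a median move of -0.9 kcal/mol, eight of ten from -1.3 kcal/mol to 0.0 kcal/mol: this step lies under the lower end of that span. What to allow for on a next step of this class computed alike: 0.9 kcal/mol around the barrier at M06-2X/def2-TZVP with the class's median added, as in eight of ten or more of these steps. Tried on this step: 12.2 kcal/mol expected, 11.7 kcal/mol found at ωB97M-V/def2-TZVP: off by 0.5 kcal/mol, inside the allowance.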